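Two bonds have to be made and none has to be broken in `CC(=O)OC[C:7](=[C:10]=[O:8])[C:5](C)=[O:1].C[C:2]#[C:3]C>>CC(=O)OC[c:7]1[c:10](=[O:8])[c:3](C)[c:2](C)[o:1][c:5]1C`: O1-C2 and C10-C3. As drawn, from left to right, this step is a [4+2] cycloaddition of an alpha-oxoketene with an alkyne to a 4H-pyran-4-one.

What does the first molecule bring to those bonds? `CC(=O)OC[C:7](=[C:10]=[O:8])[C:5](C)=[O:1]` is a ketene: C10 carries a double bond to O8 and a double bond to C7. C7 bears two substituents. One is an acetoxymethyl group, a methylene joined through oxygen to an acetyl group, and none of its bonds stands among those that change. The other is C5, a ketone carbon that bears a methyl group and a double bond to O1. Read along the chain, O1, C5, C7 and C10 form a stretch of four atoms with O1 at one end and C10 at the other.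

What does the second molecule bring? `C[C:2]#[C:3]C` is an alkyne: C2 and C3 are joined by a triple bond, and each bears one methyl group. The two alkyne carbons carry the same group, and the labels tell them apart by the new bond each receives: C2 goes to O1, C3 to C10.

Which bonds of the two molecules change as drawn? O1-C5 drops to a single bond. C7-C10 drops to a single bond. C5-C7 rises to a double bond. C2-C3 drops from a triple to a double bond.

What is new in the product? `CC(=O)OC[c:7]1[c:5](C)[o:1][c:2](C)[c:3](C)[c:10]1=[O:8]` has a six-membered ring, closed through O1, C2, C3, C10, C7 and C5 in that order, with O1 as the ring oxygen. C10 is now a ring ketone carbon that bears O8, and C7 bears the acetoxymethyl group between C10 and C5.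

Counted from the separated molecules: electronic energies, gas phase, geometries from B3LYP-D3(BJ)/def2-SVP throughout. This step's barrier is 22.8 kcal/mol at B3LYP/def2-SVP and 14.6 kcal/mol at B3LYP-D3(BJ)/def2-SVP: it moves by -8.2 kcal/mol. Its class, 47 steps computed alike, has a median of -5.9 kcal/mol for that change, with eight of ten from -7.9 kcal/mol to -5.5 kcal/mol: this step lies under the lower end of that span. A next step of this class computed alike: its barrier at B3LYP/def2-SVP plus the class's median, give or take 2.0 kcal/mol, is what to expect at B3LYP-D3(BJ)/def2-SVP: it held in eight of ten or more of these steps. For this step the sum did not come within the allowance: 16.9 kcal/mol, 2.3 kcal/mol from its barrier at B3LYP-D3(BJ)/def2-SVP. B3LYP-D3(BJ)/def2-SVP puts this step's barrier too low: on the same geometries ωB97M-V/def2-TZVP gives 21.9 kcal/mol.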